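`N#CC[C:6]1=[C:8](C(F)(F)F)[C@@H:3]2CC[C@H:7]1[C:2]2=[O:5]`

Start with what sits around the reacting atoms in the drawing. C2 is a carbonyl carbon, double-bonded to O5, and its only other neighbours are the ring carbons C3 and C7. Each of those two carries one hydrogen, and a saturated two-carbon chain joins them. C3 is also bonded to C8, which bears the trifluoromethyl group. C7 is also bonded to C6, which bears the cyanomethyl group, and C6 and C8 are joined by a double bond. What have you got, then? You have a ketone whose carbonyl carbon bridges two ring carbons. Leave out that bridge and a six-membered ring remains, while the two rings through the carbonyl carbon are five-membered.

The step you are looking at is `N#CC[C:6]1=[C:8](C(F)(F)F)[C@@H:3]2CC[C@H:7]1[C:2]2=[O:5]>>N#CC[C:6]1=[CH:7]CC[CH:3]=[C:8]1C(F)(F)F.[C-:2]#[O+:5]`. As drawn, from left to right, this step is a cheletropic loss of carbon monoxide from a cyclic ketone to a diene.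

Which bonds have to change? C3-C2 breaks and C7-C2 breaks, so C2 and O5 leave the ring as carbon monoxide, and C2-O5 rises to a triple bond. In the ring that stays behind, C3-C8 rises to a double bond, C6-C7 rises to a double bond, and C8-C6 drops to a single bond. The trifluoromethyl group, the cyanomethyl group and the saturated chain stay where they are drawn.

What should you expect from the structures alone? Take a forecaster who saw no numbers. The forecaster reasoned that the pi electrons of the C8-C6 double bond would shift to channel the electrons of the two breaking bonds into the new double bonds and the lone pair of the departing carbon. It concluded that the path would run in one stage, through a single transition state and with no intermediate. The forecaster expected C3-C2 to lengthen ahead of C7-C2. It reasoned that allylic character would develop early on the side of the trifluoromethyl group. The transition state should lie roughly midway along the path, with both bonds partly broken. The forecaster judged the height of the barrier from bridged ketones of this type.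

Now to the calculation. What follows is electronic energy at B3LYP-D3(BJ)/def2-SVP in the gas phase wherever nothing else is named, with each barrier counted from the minimum at the reactant end of the path. Bond orders are Wiberg bond orders in the IAO basis. Keep your eye on the two bonds to C2, and read each one by its length and its bond order. How many stages does the path have? The blind forecast that the path would run in one stage holds: the path has a single stage.

Where, then, does the transition state lie? The transition state comes at 49% of the stretch of the path in which the bonds change. Look at the two bonds to C2 at that saddle point: 49% into the stretch of the path in which the bonds change, the electronic energy at B3LYP-D3(BJ)/def2-SVP in the gas phase stands at 33.2 kcal/mol above the minimum at the reactant end of the path; C3-C2 is 2.05 Å long (bond order 0.42), C7-C2 is 2.13 Å long (0.38).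

How high is the climb to this structure? The calculation gives a barrier of 33.2 kcal/mol in electronic energy above the minimum at the reactant end of the path at B3LYP-D3(BJ)/def2-SVP in the gas phase. Beside it stands a barrier of 36.2 kcal/mol in electronic energy above the minimum at the reactant end of the path at ωB97M-V/def2-TZVP//B3LYP-D3(BJ)/def2-SVP in the gas phase. On the height, the blind forecast of 27.0 kcal/mol for the barrier in electronic energy above the minimum at the reactant end of the path at B3LYP-D3(BJ)/def2-SVP in the gas phase lies 6.2 kcal/mol under the calculated value.

And what of the place of the saddle point on the path? The blind forecast that the transition state would be central holds: judged by how far the bond changes have come, the transition state is central.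

Do the two bonds to C2 change together or one after the other? For each bond you can ask where along the stretch it reaches the midpoint of its change. C3-C2 is half changed at 47% of the stretch of the path in which the bonds change, and C7-C2 is half changed at 43% of that stretch. C7-C2 and C3-C2 are about equally far along at the transition state. The blind forecast that C3-C2 would change before C7-C2 along the path has the numbers leaning against it: they put C7-C2 slightly ahead, longer at the saddle point and half changed sooner, though not by enough on every measure for a firm call.

Now go on past the saddle point and look at the same two bonds once more, at the far edge of the stretch in which the bonds change. 98% into the stretch of the path in which the bonds change, the electronic energy at B3LYP-D3(BJ)/def2-SVP in the gas phase stands at 17.0 kcal/mol above the minimum at the reactant end of the path; C3-C2 is 2.60 Å long (bond order 0.05), C7-C2 is 2.63 Å long (0.05). The point at 98% of that stretch is not the path's end: its energy stands 12.4 kcal/mol above the minimum at the product end of the path. The whole step carries a reaction energy of 4.6 kcal/mol in electronic energy between the minima at the two ends of the path at B3LYP-D3(BJ)/def2-SVP in the gas phase.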